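`C[CH:3]([NH:9][NH:2]N)[CH3:4]`

How can this chain of three nitrogens lose methane, and how high is the barrier for that?

Let us begin with the ring of atoms in which the bonds change. At the transition state the reacting atoms form a ring of five: C3, C4, H2, N2 and N9. Go round that ring slowly, because the whole event sits in it.

The step as drawn is `C[CH:3]([NH:9][NH:2]N)[CH3:4]>>C[CH-:3]/[NH+:9]=[N:2]\N.[CH4:4]`. Read the left side atom by atom. C3 carries a hydrogen, two methyl groups and the nitrogen N9, and C4 is the carbon of one of those methyl groups. N9 is joined to N2, and N2 carries H2 and the terminal amino group. Every bond in this chain is drawn single.

Now read the right side. The methyl carbon C4 has left C3 and has gained H2, which gives methane, `C`. The other fragment is `C[CH-:3]/[NH+:9]=[N:2]\N`. In it, N9-N2 rises to a double bond, N9 bears a formal positive charge and C3 bears a formal negative charge.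

Three bonds on the ring form or break. C4-H2 forms, and both C3-C4 and N2-H2 break. So one bond forms and two break, while the terminal amino group and the other methyl group on C3 stay as they were drawn.

That leaves three things to settle as we walk along the path. Where does the transition state lie? How high is it? And how far has each of those three bonds moved?

Two conventions come in here. Barriers are counted from the minimum at the reactant end of the path; unless something else is named they are given in electronic energy, in the gas phase, at B3LYP-D3(BJ)/def2-SVP. Likewise, charges are IAO charges and bond orders are Wiberg bond orders in the IAO basis.

Start with the three distances around the ring, and keep an eye on H2 and its two neighbours, C4 and N2. 2% into the stretch of the path in which the bonds change, the electronic energy at B3LYP-D3(BJ)/def2-SVP in the gas phase stands at 31.1 kcal/mol above the minimum at the reactant end of the path; C4-H2 is 2.10 Å long (bond order 0.02), C3-C4 is 1.94 Å long (0.89), N2-H2 is 1.01 Å long (0.88).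

Now to the top of the climb. Where on the path does it stand? The transition state comes at 62% of the stretch of the path in which the bonds change. Judged by how far the bond changes have come, the transition state is central. As for the form of the path, the path has a single stage.

How high is that top? The calculation gives a barrier in electronic energy above the minimum at the reactant end of the path at B3LYP-D3(BJ)/def2-SVP in the gas phase that comes to 69.8 kcal/mol. Beside it stands a barrier in electronic energy above the minimum at the reactant end of the path at ωB97M-V/def2-TZVP//B3LYP-D3(BJ)/def2-SVP in the gas phase that comes to 76.2 kcal/mol.

Back to the ring, then, and this time read the two distances to H2 side by side.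

62% into the stretch of the path in which the bonds change, the electronic energy at B3LYP-D3(BJ)/def2-SVP in the gas phase stands at 69.8 kcal/mol above the minimum at the reactant end of the path; C4-H2 is 1.44 Å long (bond order 0.45), C3-C4 is 2.46 Å long (0.34), N2-H2 is 1.27 Å long (0.49). At 62% of that stretch the path is not yet at its end: the energy there lies 47.8 kcal/mol above the minimum at the product end of the path. The step as a whole has a 22.0 kcal/mol reaction energy in electronic energy between the minima at the two ends of the path at B3LYP-D3(BJ)/def2-SVP in the gas phase.

Which of the two breaking bonds has moved further by the transition state? At the transition state, C3-C4 is further along than N2-H2.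

And where does each of the three bonds pass its midpoint? C3-C4 is half changed at 54% of the stretch of the path in which the bonds change; C4-H2 is half changed at 63% of that stretch; N2-H2 is half changed at 63% of that stretch.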